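Start with what sits on the reacting carbons. The diene `C[C:2]1=[CH:4][CH:9]=[CH:1]C1` is a five-membered carbon ring with one methylene group; its diene ends are C2 and C1. C2 carries a methyl group, while C1 carries only a hydrogen. The partner `O=C[C:5](Br)=[CH2:3]` is an alkene in which C5 holds both a bromine atom and an aldehyde group, and C3 is a plain methylene end.

In the product `C[C@@:2]12C[C@@H:1]([CH:9]=[CH:4]1)[CH2:3][C@@:5]2(Br)C=O` the substituted ends have met. C2-C5 forms and C1-C3 forms, two new bonds in the same step. C2-C4 drops to a single bond, C9-C1 drops to a single bond, and C5-C3 drops to a single bond. C4-C9 rises to a double bond. C2 and C5 each end up bonded to four atoms other than hydrogen, and they stand next to each other in the bicyclic skeleton.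

At the saddle point the reacting atoms form a ring of six atoms, the approach is endo, and the aldehyde partner is s-cis. The saddle point and the minima on both sides were optimised at B3LYP-D3(BJ)/def2-SVP; each other level is a single point on those structures.

A chemist who reads one barrier for this step in a paper has two things to ask. How high is the barrier at the level of the geometries? What does each other level make of the same step?

The convention comes before any energy: barriers are counted from the separated molecules; unless something else is named they are given in electronic energy, in the gas phase, at B3LYP-D3(BJ)/def2-SVP.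

Set side by side, with the saddle point and the minima on both sides kept as optimised at B3LYP-D3(BJ)/def2-SVP, the barrier in electronic energy above the separated molecules in the gas phase comes to 0.9 kcal/mol at B3LYP-D3(BJ)/def2-SVP, 0.8 kcal/mol at B3LYP-D3(BJ)/6-31G(d), 4.6 kcal/mol at M06-2X/6-31G(d), 7.8 kcal/mol at M06-2X/def2-TZVP, 2.6 kcal/mol at PBE0-D3(BJ)/def2-TZVP and 9.2 kcal/mol at ωB97X-D/def2-TZVP.

The energy of the whole step deserves its own look. For the level of the geometries the result is a reaction energy of -28.5 kcal/mol in electronic energy between the separate, relaxed molecules of the two sides at B3LYP-D3(BJ)/def2-SVP in the gas phase. The second basis set with this functional yields a reaction energy of -28.9 kcal/mol in electronic energy between the separate, relaxed molecules of the two sides at B3LYP-D3(BJ)/6-31G(d)//B3LYP-D3(BJ)/def2-SVP in the gas phase. Next come a reaction energy of -33.9 kcal/mol in electronic energy between the separate, relaxed molecules of the two sides at M06-2X/6-31G(d)//B3LYP-D3(BJ)/def2-SVP in the gas phase and a reaction energy of -27.6 kcal/mol in electronic energy between the separate, relaxed molecules of the two sides at M06-2X/def2-TZVP//B3LYP-D3(BJ)/def2-SVP in the gas phase. The remaining two levels supply a reaction energy of -32.0 kcal/mol in electronic energy between the separate, relaxed molecules of the two sides at PBE0-D3(BJ)/def2-TZVP//B3LYP-D3(BJ)/def2-SVP in the gas phase and a reaction energy of -27.8 kcal/mol in electronic energy between the separate, relaxed molecules of the two sides at ωB97X-D/def2-TZVP//B3LYP-D3(BJ)/def2-SVP in the gas phase.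

Now the shifts in the barrier against the level of the geometries, in the same order. Going from B3LYP-D3(BJ)/def2-SVP to B3LYP-D3(BJ)/6-31G(d)//B3LYP-D3(BJ)/def2-SVP, in electronic energy in the gas phase, moves the barrier, counted from the separated molecules, by 0.2 kcal/mol, which counts as about the same. Going from B3LYP-D3(BJ)/def2-SVP to M06-2X/6-31G(d)//B3LYP-D3(BJ)/def2-SVP, in electronic energy in the gas phase, raises the barrier, counted from the separated molecules, by 3.6 kcal/mol. Going from B3LYP-D3(BJ)/def2-SVP to M06-2X/def2-TZVP//B3LYP-D3(BJ)/def2-SVP, in electronic energy in the gas phase, raises the barrier, counted from the separated molecules, by 6.9 kcal/mol. Going from B3LYP-D3(BJ)/def2-SVP to PBE0-D3(BJ)/def2-TZVP//B3LYP-D3(BJ)/def2-SVP, in electronic energy in the gas phase, raises the barrier, counted from the separated molecules, by 1.7 kcal/mol. Going from B3LYP-D3(BJ)/def2-SVP to ωB97X-D/def2-TZVP//B3LYP-D3(BJ)/def2-SVP, in electronic energy in the gas phase, raises the barrier, counted from the separated molecules, by 8.3 kcal/mol.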